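The bonds to make and break all stand in this reaction: `C[c:11]1[n:10][n:1][cH:4][n:6][n:9]1.c1ccc(S[CH:8]=[CH2:2])cc1>>C[C@:11]12[N:10]=[N:1][C@H:4]([N:6]=[N:9]1)[C@@H:8](Sc1ccccc1)[CH2:2]2`. The step drawn here, read from left to right, is a Diels-Alder reaction of an azine with an alkene.

Two bonds have to be made, C11-C2 and C4-C8, and none is marked to break outright. The azine is a tetrazine, a six-membered ring running C11, N10, N1, C4, N6, N9 and back to C11. Its four nitrogens stand as two bonded pairs, N10 with N1 on one side of the ring and N6 with N9 on the other, and its two carbons lie opposite each other. C11 carries a methyl group, and C4 carries a hydrogen. The alkene is phenyl vinyl sulfide. C8 carries one hydrogen and the sulfur atom, the sulfur holds the phenyl ring, and C2 is the methylene end. The new bonds therefore pair the methylene end C2 with the methyl-bearing C11, and the sulfur-bearing C8 with the hydrogen-bearing C4.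

The remaining changes are changes of bond order. C2-C8 drops to a single bond. In the azine ring, C11-N9, C11-N10, N6-C4 and N1-C4 each drop to a single bond. N9-N6 rises to a double bond, and N10-N1 rises to a double bond.

The product is a bicycle with C11 and C4 as its bridgeheads, joined by three bridges of two atoms each: the two double-bonded nitrogen pairs and the new carbon link through C2 and C8. C11 keeps its methyl group and C4 its hydrogen, while C8 keeps the sulfur and C2 keeps its two hydrogens.

The geometries come from B3LYP-D3(BJ)/def2-SVP; the barriers, electronic energies in the gas phase, count from the separated molecules. The barrier of this step: 20.0 kcal/mol at B3LYP/def2-SVP; 8.4 kcal/mol at B3LYP-D3(BJ)/def2-SVP; the move, -11.6 kcal/mol. That move has a median of -10.9 kcal/mol in its class (221 steps computed alike) and runs from -12.2 kcal/mol to -9.5 kcal/mol in eight of ten: this step lies inside that span. A next step of this class computed alike: its barrier at B3LYP/def2-SVP plus the class's median, give or take 1.4 kcal/mol, is what to expect at B3LYP-D3(BJ)/def2-SVP: it held in eight of ten or more of these steps. This step's own sum, 9.1 kcal/mol, misses its barrier at B3LYP-D3(BJ)/def2-SVP by 0.7 kcal/mol: within the allowance.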